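`C[C:7]1=[C:5](c2ncco2)[CH2:8][C:4](=[O:6])[CH2:3]1>>C[C:7]([C:5](c1ncco1)=[CH2:8])=[CH2:3].[C-:4]#[O+:6]`

`C[C:7]1=[C:5](c2ccc(F)cc2)[CH2:8][C:4](=[O:6])[CH2:3]1>>C[C:7]([C:5](c1ccc(F)cc1)=[CH2:8])=[CH2:3].[C-:4]#[O+:6]`

One class holds both reactions shown: taken from left to right as drawn, either one is a cheletropic loss of carbon monoxide from a cyclic ketone to a diene.

The oxazol-2-yl member and the 4-fluorophenyl member differ in a single group, the one on C5: an oxazol-2-yl ring in the first reaction, a 4-fluorophenyl ring in the second. On the left-hand side of each reaction stands one molecule, a five-membered ring of C3, C4, C8, C5 and C7, with C4 as the ketone carbon bearing O6 and a double bond between C5 and C7. On the right-hand side stand two molecules: an open-chain diene and carbon monoxide, which consists of C4 and O6. In both reactions two bonds break, C8-C4 and C3-C4, and the ring is gone. C8-C5 and C7-C3 each rise to a double bond, and C5-C7 drops to a single bond. C4-O6, drawn double on the left-hand side, is drawn triple on the right-hand side. The diene is the chain C8, C5, C7, C3, with a double bond at each end. On both sides of each reaction the changed group stands directly on C5, an atom whose bonds change, and it is bonded to that atom through one of its own ring atoms.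

A difference of 1.0 kcal/mol or less is too close to call; above that, the lower reaction energy is the more negative or less positive one; neither the kind of energy nor the level changes: each number is an electronic reaction energy at B3LYP-D3(BJ)/def2-SVP; one definition serves both members: right-hand side less left-hand side, taken between the separate, relaxed molecules of the two sides; structures are not part of the comparison: reactants and products are the gas-phase ones in both media.

The reaction energies in the gas phase are 35.8 kcal/mol (the oxazol-2-yl member) and 32.6 kcal/mol (the 4-fluorophenyl member); the difference comes to 3.2 kcal/mol, and the lower value belongs to the 4-fluorophenyl member.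

Taken in a conductor-like polarizable continuum model of toluene, the reaction energy is 37.2 kcal/mol in the oxazol-2-yl member's case and 34.1 kcal/mol in the 4-fluorophenyl member's; the two differ by 3.1 kcal/mol, with the 4-fluorophenyl member the lower.

The difference, the 4-fluorophenyl member's reaction energy less the oxazol-2-yl member's, is what a formal exchange would cost or give: the 4-fluorophenyl member's reaction forwards together with the oxazol-2-yl member's backwards.

Between the gas phase and the conductor-like model of toluene the shifts in reaction energy are +1.4 kcal/mol for the oxazol-2-yl member, +1.5 kcal/mol for the 4-fluorophenyl member; the difference between the two changes by 0.1 kcal/mol, from -3.2 kcal/mol to -3.1 kcal/mol.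

In this class, where 320 pairs of 264 reactions are counted, one reaction energy shifts by 1.3 kcal/mol and a pair's difference by 0.2 kcal/mol (median sizes); in eight pairs out of ten the difference changes by 0.4 kcal/mol at most; for the 192 pairs that can be ranked in the gas phase, the ranking in the conductor-like model of toluene is the same in 178, reversed in none and too close to call in 14; that count includes this pair.

For one more pair from the class, the difference in the gas phase is kept as the estimate in the conductor-like model of toluene, with 0.4 kcal/mol either way covering eight cases out of ten; of the 192 ranked pairs the ranking survives in 178; for a single reaction energy the median shift is 1.3 kcal/mol, two times the difference's 0.2 kcal/mol or more; whether the continuum model is right in itself, these counts do not say.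

This pair: a change of 0.1 kcal/mol in the difference, within the 0.4 kcal/mol that covers eight pairs in ten; and the 4-fluorophenyl member keeps the lower reaction energy from the gas phase to the conductor-like model of toluene.

How often such an estimate holds was counted on some computed cases of the class; for further cases it may hold less often.

The gas-phase reaction energies are better taken from ωB97M-V/def2-TZVP, which on the same geometries gives +29.1 kcal/mol for the oxazol-2-yl member and +26.6 kcal/mol for the 4-fluorophenyl member.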